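`C/[N:7]=[CH:5]/[C:3](CC#N)=[CH:8]\[O:1][SiH:6](C)C`

N7-Si6 has to be made and O1-Si6 has to be broken in `C/[N:7]=[CH:5]/[C:3](CC#N)=[CH:8]\[O:1][SiH:6](C)C>>C[N:7](/[CH:5]=[C:3](/CC#N)[CH:8]=[O:1])[SiH:6](C)C`. As drawn, from left to right, this step is a 1,5-shift of a silyl group from oxygen to nitrogen.

The reactant is an open chain, and its reacting atoms run in a row from O1 through C8, C3 and C5 to N7. O1 is joined to C8 by a single bond, C8 to C3 by a double bond, C3 to C5 by a single bond and C5 to N7 by a double bond. So the oxygen end is a silyl enol ether and the nitrogen end is an imine, linked through C3. Si6 carries one hydrogen and two methyl groups, and its fourth bond goes to O1. N7 bears one methyl group, and its other bonds go to C5. C5 and C8 each carry one hydrogen. C3 bears no hydrogen: its third partner is a methylene carrying the cyano group, and no bond in that arm changes. Both molecules are drawn without formal charges.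

Beside the exchange at silicon, four bonds change order. C5-C3 rises to a double bond and C8-O1 rises to a double bond, while N7-C5 drops to a single bond and C3-C8 drops to a single bond.

In the product, N7 bears the methyl group, C5 and Si6, all through single bonds, and Si6 keeps its hydrogen and its two methyl groups. C8 is now an aldehyde carbon with O1 as its carbonyl oxygen, and C3 carries that aldehyde group, the cyano-bearing methylene and its new double bond to C5.

The geometries come from B3LYP-D3(BJ)/def2-SVP; the barriers, electronic energies in the gas phase, count from the reactant at its lowest located minimum. This step's barrier reads 7.2 kcal/mol at B3LYP-D3(BJ)/def2-SVP and 9.6 kcal/mol at ωB97M-V/def2-TZVP, a move by +2.4 kcal/mol. For that change the class's median is +0.1 kcal/mol over 49 steps computed alike; eight of ten lie between -0.8 kcal/mol and +2.0 kcal/mol; this step lies over the upper end of that span. The class's median move, +0.1 kcal/mol, is small: what counts on a next step of this class computed alike is the allowance: the barrier at B3LYP-D3(BJ)/def2-SVP with the median added came within 1.9 kcal/mol of the barrier at ωB97M-V/def2-TZVP in eight of ten or more of these steps. This step's own sum, 7.3 kcal/mol, misses its barrier at ωB97M-V/def2-TZVP by 2.3 kcal/mol: more than the allowance; with nothing added the two barriers lie 2.4 kcal/mol apart; this step is itself among the 49 steps counted.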